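The question is which bonds change in `CC=C=C[CH:4]([OH:7])[C:5](=O)O>>[H]/[O+:7]=[C-:4]\C=C=CC.O=[CH:5]O` and what barrier this step has. The answer starts at C4, which bears the hydrogen H4, the hydroxyl oxygen O7, the carboxyl carbon C5 and the end carbon of an allene unit. What changes in this step is this: a carbon-hydrogen bond forms, a carbon-carbon bond breaks, a carbon-hydrogen bond breaks and a carbon-oxygen single bond becomes a double bond; the class of this step holds steps that start from one molecule, taken from two public data sets and computed anew, that share one pattern of such changes with it. In the steps of one class the same bonds change and the same ones share an atom; the members have at most 10 non-hydrogen atoms. The reactant `CC=C=C[CH:4]([OH:7])[C:5](=O)O` is a single open-chain molecule, an alpha-hydroxy carboxylic acid, and the far end of its allene unit carries a methyl group. C5 bears a carbonyl oxygen and a hydroxyl group of its own. H4 changes partner from C4 to C5: the C4-H4 bond breaks and the C5-H4 bond forms. The C4-C5 bond breaks in the same step, which divides the molecule into two fragments, and C4-O7 rises to a double bond. At the saddle point, C4, C5 and H4 form a three-membered ring, and O7 lies outside it. Two products are drawn. One is `O=[CH:5]O`, formic acid, in which C5 now bears the former H4. The other is `[H]/[O+:7]=[C-:4]\C=C=CC`, in which C4 has two neighbours, O7 and the allene end, and a formal negative charge, while O7, with its hydrogen, has a formal positive charge. Both barriers count from the minimum at the reactant end of the path, at B3LYP-D3(BJ)/def2-SVP in the gas phase, with geometries and harmonic frequencies of that level; in this class one molecule passes through the saddle point. No vibration is ever at rest; what all of them keep at absolute zero is the zero-point energy, and its change enters the barrier. This step's barrier: 81.1 kcal/mol in electronic energy, 75.7 kcal/mol with zero-point energy; the correction is -5.4 kcal/mol. Four in five of 199 counted steps of the class show a correction from -5.3 kcal/mol to -3.2 kcal/mol, median -4.3 kcal/mol; this step's correction lies under that range. For a further step of the class: its electronic barrier less 4.3 kcal/mol, margin 1.1 kcal/mol: enough in at least four of five counted steps. Tried on this step: 81.1 kcal/mol with 4.3 kcal/mol taken off comes to 76.8 kcal/mol; the calculation gives 75.7 kcal/mol: 1.1 kcal/mol off, inside the margin; the margin is the greater distance from the median to an end of the range, so a step past the end nearer the median may still fall inside it. With the geometries unchanged, a better level, ωB97M-V/def2-TZVP, gives this step an electronic barrier of 89.3 kcal/mol.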